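Look at the groups around the reacting atoms. In `C[C:6](=[CH2:9])[CH-:2][N+:1](C(F)(F)F)=[CH2:4]`, N1 carries a trifluoromethyl group and is double-bonded to a methylene end, C4, with a formal positive charge on N1. Its other neighbour, C2, holds one hydrogen and the formal negative charge. C2 is joined to C6, which carries a methyl group and is double-bonded to another methylene end, C9. The product is `C[C:6]1=[CH:2][N:1](C(F)(F)F)[CH2:4][CH2:9]1`, a five-membered ring.

To get there, C4-C9 forms. C2-C6 rises to a double bond, while C6-C9 and N1-C4 each drop to a single bond.

As drawn, from left to right, this step is a 1,5-electrocyclisation of a C-vinyl azomethine ylide.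

How high is the barrier of this step? And what becomes of that figure when we quote another kind of energy or use another method?

What follows is electronic energy at ωB97M-V/def2-TZVP on geometries from B3LYP-D3(BJ)/def2-SVP in the gas phase wherever nothing else is named, with each barrier counted from the reactant at its lowest located minimum. On that footing, the calculation finds a barrier of 4.8 kcal/mol at ωB97M-V/def2-TZVP//B3LYP-D3(BJ)/def2-SVP in the gas phase, in electronic energy, above the reactant at its lowest located minimum.

Now go through the kinds of energy one at a time. Put in zero-point energy and the figure becomes a barrier of 4.6 kcal/mol at ωB97M-V/def2-TZVP//B3LYP-D3(BJ)/def2-SVP in the gas phase, in electronic energy with zero-point energy, above the reactant at its lowest located minimum.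

The enthalpy of activation is the heat content of the saddle point minus that of the reactant, with zero-point and thermal motion counted in. For this step, the calculation has a barrier of 4.1 kcal/mol at ωB97M-V/def2-TZVP//B3LYP-D3(BJ)/def2-SVP in the gas phase, in enthalpy, above the reactant at its lowest located minimum.

The step also has a barrier of 5.1 kcal/mol at ωB97M-V/def2-TZVP//B3LYP-D3(BJ)/def2-SVP in the gas phase, in free energy (harmonic, 1 atm), above the reactant at its lowest located minimum. A different treatment of the low modes brings a barrier of 5.0 kcal/mol at ωB97M-V/def2-TZVP//B3LYP-D3(BJ)/def2-SVP in the gas phase, in free energy (low modes after Grimme, 1 atm), above the reactant at its lowest located minimum. A change of standard state gives a barrier of 5.1 kcal/mol at ωB97M-V/def2-TZVP//B3LYP-D3(BJ)/def2-SVP in the gas phase, in free energy (harmonic, 1 M), above the reactant at its lowest located minimum. With both changes in place, the figure is a barrier of 5.0 kcal/mol at ωB97M-V/def2-TZVP//B3LYP-D3(BJ)/def2-SVP in the gas phase, in free energy (low modes after Grimme, 1 M), above the reactant at its lowest located minimum.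

Next, keep the structures and change the method. On the geometries optimised at B3LYP-D3(BJ)/def2-SVP, the saddle point's and those of the minima on both sides, the barrier in electronic energy above the reactant at its lowest located minimum in the gas phase comes to 5.8 kcal/mol at B3LYP-D3(BJ)/def2-SVP, 5.6 kcal/mol at B3LYP/6-31G(d), 6.4 kcal/mol at M06-2X/def2-TZVP, 5.1 kcal/mol at ωB97X-D/def2-SVP and 4.8 kcal/mol at ωB97M-V/def2-TZVP.

Each method can also be set against the one that supplied the geometries. In the first comparison, going from B3LYP-D3(BJ)/def2-SVP to B3LYP/6-31G(d)//B3LYP-D3(BJ)/def2-SVP, in electronic energy in the gas phase, moves the barrier, counted from the reactant at its lowest located minimum, by 0.2 kcal/mol, which counts as about the same. In the second, going from B3LYP-D3(BJ)/def2-SVP to M06-2X/def2-TZVP//B3LYP-D3(BJ)/def2-SVP, in electronic energy in the gas phase, moves the barrier, counted from the reactant at its lowest located minimum, by 0.6 kcal/mol, which counts as about the same. In the third, going from B3LYP-D3(BJ)/def2-SVP to ωB97X-D/def2-SVP//B3LYP-D3(BJ)/def2-SVP, in electronic energy in the gas phase, moves the barrier, counted from the reactant at its lowest located minimum, by 0.7 kcal/mol, which counts as about the same.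

Where does the step lead?

The step has a reaction energy of -52.9 kcal/mol at B3LYP-D3(BJ)/def2-SVP in the gas phase, in electronic energy, between the minima at the two ends of the path.

It also has a reaction energy of -60.6 kcal/mol at ωB97M-V/def2-TZVP//B3LYP-D3(BJ)/def2-SVP in the gas phase, in electronic energy, between the minima at the two ends of the path.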